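Start with the groups on the reacting atoms, and read them off the drawing: `[CH:9]#[N+:5][S-:1].CC(C)N(C)[C:8]#[N:7]>>CC(C)N(C)[c:8]1[s:1][n:5][cH:9][n:7]1`. The step drawn here, read from left to right, is a 1,3-dipolar cycloaddition of a nitrile sulfide to a nitrile.

What sits on the nitrile sulfide? C9 carries one hydrogen and nothing else outside the chain of C9, N5 and S1. N5 stands in the middle of that chain with a formal positive charge, and S1 stands at its end with a formal negative charge. C9 and N5 are joined by a triple bond, N5 and S1 by a single bond. And on the nitrile? C8 carries an amine nitrogen, which has no label, and that nitrogen bears a methyl group and an isopropyl group. N7 stands at the end of the molecule, joined to C8 by a triple bond, and it bears no group.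

Which atoms meet? Read the labels across the arrow. C9, the carbon end of the nitrile sulfide, is bonded on the right to N7, the nitrogen end of the nitrile: C9-N7 forms. S1, the other end of the chain, is bonded on the right to C8: S1-C8 forms. That makes two new bonds, and each goes to a different atom of the nitrile. What of the bonds already there? C9-N5 is triple on the left of the arrow and a ring bond on the right, and N7-C8 likewise. The amine nitrogen has the same bonds on both sides.

What is new in the drawn product? A ring of five atoms, closed by those two new bonds. C9 still bears its hydrogen, C8 its amine nitrogen, and S1, N5 and N7 bear nothing outside the ring; the formal charges of the nitrile sulfide are gone.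

Both barriers count from the separated molecules, at B3LYP-D3(BJ)/def2-SVP in the gas phase, with geometries and harmonic frequencies of that level; in this class two molecules meet at the saddle point. The energy that vibrations keep at absolute zero, the zero-point energy, differs between starting point and saddle point: that difference is added. In electronic energy 2.0 kcal/mol, with zero-point energy 3.5 kcal/mol: this reaction's correction comes to +1.5 kcal/mol. In the 30 reactions counted for this class the median correction is +0.9 kcal/mol, four in five from +0.6 kcal/mol to +1.3 kcal/mol. Among these reactions a correction of +0.9 kcal/mol brought the electronic barrier to the one with zero-point energy, within a margin of 0.4 kcal/mol, in at least four cases in five. 2.0 kcal/mol plus 0.9 kcal/mol makes 2.9 kcal/mol; computed: 3.5 kcal/mol; the gap, 0.6 kcal/mol, lies outside the margin.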